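`C/[C:3]([CH3:9])=[C:4](\c1ccc(Cl)cc1)[CH:6]=[O:2]`

Take nothing on trust, and start with the bonds that the drawing demands: H9-O2 has to form and H9-C9 has to break. One bond forms and one breaks, and H9 is the atom that changes partners. The reaction as drawn is `C/[C:3]([CH3:9])=[C:4](\c1ccc(Cl)cc1)[CH:6]=[O:2]>>C[C:3](=[CH2:9])/[C:4](c1ccc(Cl)cc1)=[CH:6]\[OH:2]`.

As drawn, from left to right, this step is a [1,5] sigmatropic shift of hydrogen from a methyl group, cis to the carbonyl group, to the oxygen of an enone or enal, giving a dienol.

Now check the labels one at a time. On the left, C9 is a methyl carbon on C3, and H9 sits on C9. C3 carries a second methyl group that stays as it is on the right. C3 is joined by a double bond to C4. C4 bears the para-chlorophenyl ring and C6. C6 is the carbonyl carbon, doubly bonded to O2, and it keeps its own hydrogen on both sides. O2 has no hydrogen on the left.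

The chain that links the two ends of the shift runs C9, C3, C4, C6, O2. On the right, C9-C3 rises to a double bond and C3-C4 drops to a single bond. C4-C6 rises to a double bond and C6-O2 drops to a single bond. Two double bonds stand outside the ring on each side, but they are not the same two. The drawing says where H9 goes. It gives no height and no distance, and for those a sceptic accepts the calculation's word and nothing else.

Energies are given in electronic energy at B3LYP-D3(BJ)/def2-SVP in the gas phase and a barrier is counted from the minimum at the reactant end of the path, unless something else is named. Bond orders are Wiberg bond orders in the IAO basis.

Begin with the atom in transit. Where does H9 stand between C9 and O2? Once 25% of the stretch of the path in which the bonds change lies behind, the electronic energy at B3LYP-D3(BJ)/def2-SVP in the gas phase has come to 16.9 kcal/mol above the minimum at the reactant end of the path; H9-O2 measures 1.56 Å (bond order 0.14), H9-C9 measures 1.14 Å (0.76).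

Where does the transition state lie? 43% of the stretch of the path in which the bonds change lies before the transition state.

How high does that saddle point stand? The calculation gives a 25.5 kcal/mol barrier in electronic energy above the minimum at the reactant end of the path at B3LYP-D3(BJ)/def2-SVP in the gas phase. Beside that figure stands a 28.7 kcal/mol barrier in electronic energy above the minimum at the reactant end of the path at ωB97M-V/def2-TZVP//B3LYP-D3(BJ)/def2-SVP in the gas phase.

Is the transition state early, central or late? At the transition state the two forming and breaking bonds stand, on average, at 53% of their change in bond order; under 40% counts as early and over 60% as late, so it is central; the per cent of the stretch measures something else, the place on the way. The path has a single stage.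

Back to H9, then, further along the path. What is left of H9-C9 there, and how firmly does O2 hold H9? Once 93% of the stretch of the path in which the bonds change lies behind, the electronic energy at B3LYP-D3(BJ)/def2-SVP in the gas phase has come to 12.9 kcal/mol above the minimum at the reactant end of the path; H9-O2 measures 0.98 Å (bond order 0.76), H9-C9 measures 1.88 Å (0.07).

From the point at 93% of that stretch the energy has 4.8 kcal/mol yet to fall to the minimum at the product end of the path. The calculation arrives at a reaction energy that comes to 8.1 kcal/mol in electronic energy between the minima at the two ends of the path at B3LYP-D3(BJ)/def2-SVP in the gas phase.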